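A sceptic reads the drawing before trusting any number: `Nc1nc(nc2c1cc(CN1CCC(CC1)(F)F)s2)-c1o[c:9](C(F)F)[cH:8]c1.[CH3:2]>>FC1(F)CCN(CC1)Cc1cc2c(s1)nc(nc2N)C1=C[C@@H:8]([C:9](O1)C(F)F)[CH3:2]`. C8 is a carbon of the five-membered ring that contains one oxygen, and it carries one hydrogen. Its ring neighbour C9 carries the difluoromethyl group and is bonded to the ring oxygen. The other side of that oxygen is bonded to the ring carbon that holds the large fused ring system with its amino group. C2 is the carbon of the methyl radical, with three hydrogens on it.

The change drawn is an addition of a small carbon radical to a carbon of a five-membered aromatic ring.

What must change? One bond forms, C8-C2, and no bond on the drawing breaks. C8-C9 drops to a single bond, and in the drawn product C9 is the radical carbon, while C8 holds its hydrogen and the methyl group. What has to be known next is geometric. How close are the two carbons at the transition state, and how much has the ring bond stretched there? The optimised transition state has C8-C2 of length 2.17 Å in the transition structure and C8-C9 at 1.38 Å in the transition structure. Against these stand C8-C9 at 1.35 Å at the start of the path, C8-C9 at 1.50 Å at the end of the path and C8-C2 at 1.54 Å at the product end of the path.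

Only now does energy become the question: how high is the climb, and what does the whole step come to? For the energies, the measure is gas-phase electronic energy, from the isolated molecules. A neural network potential named OrbMol v2 provided the coordinates and energies. The calculation puts this step at a 10.9 kcal/mol barrier. The balance of the step is a reaction energy that comes to -16.3 kcal/mol between the isolated, relaxed molecules of the two sides. The path began from one starting conformer. The potential imitates ωB97M-V/def2-TZVPD. To match DFT on like steps, the energy of the separated reactants was raised by four tenths of a kcal/mol.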